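`CC(=O)/[CH:7]=[N+:1](/C)[O-:2].C1CC1[C:6]#[CH:4]>>CC(=O)[C@@H:7]1[N:1](C)[O:2][C:6](C2CC2)=[CH:4]1`

`CC/[CH:7]=[N+:1](/C)[O-:2].C1CC1[C:6]#[CH:4]>>CC[C@H:7]1[N:1](C)[O:2][C:6](C2CC2)=[CH:4]1`

The two reactions drawn here belong to one class: read from left to right, each is a 1,3-dipolar cycloaddition of a nitrone to an alkyne.

One swap between the two drawings: the group on C7 is acetyl in the acetyl member and ethyl in the ethyl member. Everything else is identical, atom for atom. The first molecule in each is a nitrone: C7 is double-bonded to N1 and carries one hydrogen, N1 carries a methyl group and a positive formal charge, and O2, bonded to N1, carries the negative one. The partner in both is cyclopropylacetylene, a terminal alkyne with its hydrogen on C4 and its cyclopropyl ring on C6. In both members, two bonds form: C7-C4 and O2-C6. C7-N1 drops to a single bond, and C4-C6, triple in the alkyne, drops to a double bond. The changed group sits directly on a reacting atom: C7, one end of the new C7-C4 bond. Its attachment point is a carbonyl carbon in the acetyl member and a methylene carbon in the ethyl member. Each product is a neutral five-membered ring running C7, N1, O2, C6, C4 and back to C7, and C7 is a stereocentre as drawn.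

One set of geometries, from B3LYP-D3(BJ)/def2-SVP, serves both levels; at 1.0 kcal/mol or less a gap counts as too close to call; for either member a barrier is the height above the separated molecules; the kind of energy and the medium stay the same throughout: electronic energy, in the gas phase.

The acetyl member's barrier stands at 8.3 kcal/mol and the ethyl member's at 9.4 kcal/mol at B3LYP-D3(BJ)/def2-SVP; the gap is 1.1 kcal/mol, and the lower barrier is the acetyl member's.

The acetyl member comes to a barrier of 11.6 kcal/mol at ωB97M-V/def2-TZVP, the ethyl member to one of 14.1 kcal/mol; the gap is 2.5 kcal/mol, and the lower barrier is the acetyl member's.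

The acetyl member's barrier moves by +3.3 kcal/mol from B3LYP-D3(BJ)/def2-SVP to ωB97M-V/def2-TZVP, the ethyl member's by +4.7 kcal/mol; with its sign, as the ethyl member's barrier less the acetyl member's, the gap reads +1.1 kcal/mol and then +2.5 kcal/mol: a move of 1.4 kcal/mol.

Among 326 counted pairs that 329 reactions of the class form, the same change of level moves a barrier by 4.8 kcal/mol in the median and a pair's gap by 0.5 kcal/mol, sizes without sign; eight of ten gaps move by 0.9 kcal/mol or less; the order that is called at B3LYP-D3(BJ)/def2-SVP, in 221 pairs, stands at ωB97M-V/def2-TZVP in 181, is turned round in 1 and is too close to call in 39; this pair is one of those counted.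

With a further pair of the class in view, carry the gap over from B3LYP-D3(BJ)/def2-SVP to ωB97M-V/def2-TZVP unchanged and allow 0.9 kcal/mol, which covers eight cases of ten; a single barrier is another matter: its median move, 4.8 kcal/mol, is at least twice the gap's, 0.5 kcal/mol; the 0.9 kcal/mol comes from the spread of the gaps' moves and says nothing of the error of either level.

Worked on this pair: a move of 1.4 kcal/mol, beyond the allowance of 0.9 kcal/mol; and the order stands: the lower barrier is the acetyl member's at B3LYP-D3(BJ)/def2-SVP and at ωB97M-V/def2-TZVP.

How often such an estimate holds was counted on some computed cases of the class; for further cases it may hold less often.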